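The azimine `CC(=O)[N-:2]/[N+:3](C)=[N:9]/C` has an acetyl group on N2, a methyl group on N3 and a methyl group on N9. Its alkyne partner `c1cncc([C:6]#[CH:8])c1` has a pyridine ring on C6, joined through the ring carbon meta to the ring nitrogen, and a hydrogen atom on C8. The reaction as drawn is `CC(=O)[N-:2]/[N+:3](C)=[N:9]/C.c1cncc([C:6]#[CH:8])c1>>CC(=O)[N:2]1[N:3](C)[N:9](C)[CH:8]=[C:6]1c1cccnc1`. The step drawn here, read from left to right, is a 1,3-dipolar cycloaddition of an azimine to an alkyne. In the azimine the three nitrogen atoms stand in an open chain with N3 at its centre. N2 carries the formal negative charge and is bonded directly to the carbonyl carbon of the acetyl group; N3 carries the formal positive charge. N2 and N3 are joined by a single bond as drawn, N3 and N9 by a double bond. N2 and N9 are the two ends of the chain, each with one substituent. In the alkyne, C6 and C8 are joined by a triple bond and neither carries a charge; C8 is the terminal carbon and C6 the internal one, linked to the pyridine ring. The ring nitrogen of the pyridine and the acetyl group keep their bonds on both sides of the arrow. Two bonds form, each between an end of the chain and an alkyne carbon. N9-C8 is a new bond that joins the methyl-bearing end of the chain to the hydrogen-bearing carbon. N2-C6 is a new bond that joins the acetyl-bearing end to the pyridine-bearing carbon. N9-N3 drops to a single bond. C8-C6 drops to a double bond. The product carries no formal charge and holds a new five-membered ring of N2, N3, N9, C8 and C6. Gas phase, electronic energies, barriers from the separated molecules; the geometries come from B3LYP-D3(BJ)/def2-SVP. This step's barrier reads 15.0 kcal/mol at M06-2X/def2-TZVP and 14.5 kcal/mol at ωB97M-V/def2-TZVP, a move by -0.5 kcal/mol. Its class, 255 steps computed alike, has a median of -0.9 kcal/mol for that change, with eight of ten from -1.7 kcal/mol to -0.2 kcal/mol: this step lies inside that span. The barrier at M06-2X/def2-TZVP with the class's median added came within 0.8 kcal/mol of the barrier at ωB97M-V/def2-TZVP in eight of ten or more of these steps: allow for as much on a next step of the class. Held against this step: the sum, 14.1 kcal/mol, lies 0.4 kcal/mol from the barrier at ωB97M-V/def2-TZVP, 14.5 kcal/mol: inside the allowance.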